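`C[N:8]([CH2:1][CH:6]=[CH2:5])[C:4](C(=O)C(F)(F)F)=[CH2:2]`

Two bonds are at stake on the board today: C2-C5 has to be made and N8-C1 has to be broken, in the step we write out as `C[N:8]([CH2:1][CH:6]=[CH2:5])[C:4](C(=O)C(F)(F)F)=[CH2:2]>>C/[N:8]=[C:4](/C(=O)C(F)(F)F)[CH2:2][CH2:5][CH:6]=[CH2:1]`. Let us walk round the reactant atom by atom. N8 carries three groups: a methyl group, the chain that starts at C1, and C4. From C1 we step to C6, and C6 is double-bonded to the methylene end C5. C4 is double-bonded to the second methylene end, C2, and it also holds a ketone group whose carbonyl carbon bears a trifluoromethyl group. Counting from C2 we pass C4, N8, C1 and C6 and arrive at C5, so these atoms make a chain of six. The new bond C2-C5 joins the two ends of that chain, and N8-C1, which breaks, lies in its middle.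

The drawing has to be redone along the whole chain. C4-N8 rises to a double bond, and so does C1-C6, while C2-C4 drops to a single bond and so does C6-C5. On the right-hand side of the arrow, N8 keeps its methyl group and is double-bonded to C4, the ketone group stays on C4, and C2 and C5 are neighbouring methylene carbons.

As drawn, from left to right, this step is a Claisen-type [3,3]-sigmatropic rearrangement of an allyl vinyl or allyl aryl ether, sulfide or amine.

We need two conventions on the board. To begin with, energies are given in electronic energy at B3LYP-D3(BJ)/def2-SVP in the gas phase, unless something else is named, and a barrier is counted from the minimum at the reactant end of the path. Likewise, by bond order is meant the Wiberg bond order in the IAO basis.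

Our eyes go to C2 and C5, and to N8 and C1. The calculation finds that at 1% of the stretch of the path in which the bonds change the electronic energy at B3LYP-D3(BJ)/def2-SVP in the gas phase is 10.2 kcal/mol above the minimum at the reactant end of the path, with C2-C5 at 2.61 Å (bond order 0.07), N8-C1 at 1.51 Å (0.93).

Where does the transition state lie? The transition state lies at 50% of the stretch of the path in which the bonds change. Back to C2-C5 and N8-C1: at 50% of the stretch of the path in which the bonds change the electronic energy at B3LYP-D3(BJ)/def2-SVP in the gas phase is 26.9 kcal/mol above the minimum at the reactant end of the path, with C2-C5 at 1.79 Å (bond order 0.68), N8-C1 at 1.65 Å (0.74). At the transition state the reacting atoms C2, C4, N8, C1, C6 and C5 form a ring of six atoms, a chair.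

How high is the climb to that saddle point? The climb comes out as a barrier in electronic energy above the minimum at the reactant end of the path at B3LYP-D3(BJ)/def2-SVP in the gas phase that comes to 26.9 kcal/mol. Right beside it stands a barrier in electronic energy above the minimum at the reactant end of the path at ωB97M-V/def2-TZVP//B3LYP-D3(BJ)/def2-SVP in the gas phase that comes to 32.7 kcal/mol.

How far have the forming and the breaking bond come at the transition state? The two forming and breaking bonds have made 47% of their change in bond order at the transition state, on average: by that measure (under 40% early, over 60% late) it is central; where it lies on the way, in per cent of the stretch, is another measure.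

Do C2-C5 and N8-C1 change together, or one after the other? Along the path N8-C1 lags behind C2-C5. C2-C5 reaches half of its change at 40% of the stretch of the path in which the bonds change, and N8-C1 reaches half of its change at 63% of that stretch. The path runs in one stage.

The point at 50% of the stretch of the path in which the bonds change is not the path's end: its energy stands 36.2 kcal/mol above the minimum at the product end of the path. The step has a -9.3 kcal/mol reaction energy in electronic energy between the minima at the two ends of the path at B3LYP-D3(BJ)/def2-SVP in the gas phase.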